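The atoms stay the same on both sides. Every bond stays too. The piperidine ring keeps its phenyl group and its chlorobenzamide arm, and the carbonyl keeps its dimethoxyphenyl group. I draw it once: `N(C(c1ccccc1Cl)=O)[C@H]1[C@H]([CH2:6][N:2]([CH2:7]C1)[C:1](=[O:5])[c:4]1cc(c(OC)c[cH:3]1)OC)c1ccccc1`. The moving part is C1-N2, from carbonyl carbon to ring nitrogen. The step is a turn about the bond from carbon to nitrogen of a tertiary amide. I track C6 and C7, the ring methylenes on N2. In the form it leaves C6 stands on the side of O5, and in the form it reaches C7 does. I need a source for the numbers. OrbMol v2 (a neural network potential) supplied the energies and geometries.

The forecaster saw only the drawing and the motion, and reasoned that turning C1-N2 broke the donation of the nitrogen lone pair into the carbonyl, leaving a saddle with a pyramidal nitrogen. The forecaster started from a plain tertiary amide in the gas phase and took energy off, as the aryl ring on the carbonyl already competed with the nitrogen, and the methoxy group para to the carbonyl, helped by its neighbour, pushed in further electron density and weakened the double-bond character of C1-N2 at the start. At the saddle, the forecaster reasoned, the aryl ring could lie nearer the carbonyl plane and conjugate better, while the crowding between the ortho hydrogens, the one on C3 among them, and the methylenes C6 and C7 eased. That put the barrier somewhat under the plain amide value. The end forms differed only in which methylene sat near O5, with C6 beside the phenyl-bearing carbon and C7 beside a plain methylene. Those groups lay remote from the carbonyl, and the far amide hydrogen could not easily reach O5 from a chair ring, which led the forecaster to call the gap a matter of little energy, slightly uphill. The forecaster also saw C1-N2 stretching at the saddle as the bond lost double-bond character.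

I set the forecast aside and read the calculation. The measure is gas-phase electronic energy, from the first minimum, where nothing else is named. The path climbs over a 10.1 kcal/mol barrier in electronic energy. The path was followed from a single starting conformer. The guess for the barrier in electronic energy, 13.0 kcal/mol, lay 2.9 kcal/mol too high. I also log 10.6 kcal/mol as the free energy of activation at 298 K (low modes after Grimme). The ledger then takes a barrier of 12.4 kcal/mol in electronic energy for the way back. The second minimum sits 2.3 kcal/mol below the first in electronic energy. In free energy at 298 K, end minus start is -1.5 kcal/mol. For end minus start in electronic energy the guess was 0.2 kcal/mol, 2.5 kcal/mol too high.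

Now the geometry. C1-N2 moves from 1.37 Å through 1.45 Å at the saddle point to 1.38 Å. On the axis at the transition state the forecaster offered 1.44 Å, which is 0.01 Å too short. C1-O5 measures 1.21 Å at the saddle point, against 1.22 Å in the form it leaves and 1.22 Å in the form it reaches. I turn to the nitrogen. At the saddle point the angle sum at N2 comes to about 330°; it is 357° in the form it leaves and 353° in the form it reaches. At the transition state both groups on N2 lean toward O5, one on each face of the carbonyl plane. Then the torsions. In the form it leaves the torsion angle O5-C1-N2-C7 is about 155°, at the saddle point 64°, in the form it reaches about -5°. The dihedral angle O5-C1-N2-C6 runs from about -5° in the form it leaves to -57° in the transition structure and to about -150° in the form it reaches. The aryl side comes next. C4-C1 turns as well on the way. The departure from flat about C4-C1 moves from about 45° through about 10° in the transition structure to about 40°. I note the provenance. The potential was fitted to ωB97M-V/def2-TZVPD. Last, the route. Just one of the two paths over the top was calculated.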